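The reaction as drawn is `C/[C:2](N)=[NH+:6]/[C-:5](C)O.[CH4:3]>>C[CH:2](N)[NH:6][C:5](C)(O)[CH3:3]`. The steps classed with this one are steps that start from two molecules, taken from a public data set and computed anew; they share one pattern of bonds with it: a carbon-carbon bond forms, a carbon-hydrogen bond forms, a carbon-hydrogen bond breaks and a carbon-nitrogen double bond becomes a single bond. The sorting looks at the changing bonds and at which of them share an atom, at nothing beyond in the molecules; the members hold up to 10 non-hydrogen atoms. C5-C3 and C2-H3 have to be made, and C3-H3 has to be broken. Methane supplies both partners: its carbon C3 ends up on C5, and its hydrogen H3 ends up on C2. The other molecule is a small open chain with C2, N6 and C5 in a row. It carries two opposite formal charges on neighbouring atoms, plus on N6 and minus on C5. C2 bears a methyl group and an amino group, and a double bond joins it to N6. N6 carries one hydrogen. C5 bears a methyl group and a hydroxyl group and has no hydrogen. The double bond at C2 is the one multiple bond in either molecule. In the product, `C[CH:2](N)[NH:6][C:5](C)([CH3:3])O`, both formal charges are gone and every bond between heavy atoms is single. C5 now bears two methyl groups, one of them C3, and C2 now bears the former H3 beside its methyl and amino groups. N6 is now a neutral amine nitrogen between these two carbons. One level throughout, B3LYP-D3(BJ)/def2-SVP, gas phase, geometries and harmonic frequencies included; in this class two molecules meet at the saddle point; each barrier is taken from the separated molecules. The energy that vibrations keep at absolute zero, the zero-point energy, differs between starting point and saddle point: that difference is added to the electronic barrier. This step's barrier: 27.8 kcal/mol in electronic energy, 26.9 kcal/mol with zero-point energy; the correction is -0.9 kcal/mol. 64 steps counted for the class: a median correction of -0.9 kcal/mol, four in five between -1.6 kcal/mol and -0.2 kcal/mol; this step's correction lies inside that range. With only the electronic barrier of a further step in hand: take off 0.9 kcal/mol, keep 0.7 kcal/mol as margin; at least four of five counted steps lay inside. For this step the median correction gives 26.9 kcal/mol, the computed barrier 26.9 kcal/mol: a gap of 0.0 kcal/mol, inside the margin.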